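One bond has to be made in `CS(=O)(=O)[C-:8]([N+:3](C)=[CH2:4])[C:6](C(F)(F)F)=[O:2]>>CS(=O)(=O)[C:8]1=[C:6](C(F)(F)F)[O:2][CH2:4][N:3]1C`, C4-O2, and no bond has to be broken outright. As drawn, from left to right, this step is a ring closure of an acyl azomethine ylide to a 4-oxazoline. In the open reactant, C8 bears the formal negative charge and carries three substituents: a methylsulfonyl group, the nitrogen N3 and the carbonyl carbon C6. N3 bears the formal positive charge and a methyl group, and a double bond joins it to C4, a methylene end. C6 carries a trifluoromethyl group and is doubly bonded to the carbonyl oxygen O2. O2 and C4 are the two ends of the open chain O2, C6, C8, N3, C4, and the new bond joins them. In the product, that bond closes a five-membered ring and both formal charges are gone. N3-C4 drops to a single bond, C6-O2 drops to a single bond, and C8-C6 rises to a double bond. C4 now stands between O2 and N3 as a ring methylene. Counted from the reactant at its lowest located minimum: electronic energies, gas phase, geometries from B3LYP-D3(BJ)/def2-SVP throughout. This step's barrier reads 5.3 kcal/mol at M06-2X/def2-TZVP and 3.0 kcal/mol at ωB97M-V/def2-TZVP, a move by -2.3 kcal/mol. Among the 55 steps of its class computed alike the median move is -2.7 kcal/mol; between -2.9 kcal/mol and -2.1 kcal/mol lie eight of ten: this step lies inside that span. Take what M06-2X/def2-TZVP gives for the barrier of a next step computed alike, add the class's median, and the result estimates the ωB97M-V/def2-TZVP barrier within an allowance of 0.6 kcal/mol: in eight of ten cases or more a counted step stayed within the allowance. Before anything is added, this step's two barriers stand 2.3 kcal/mol apart; with the median added the sum reads 2.6 kcal/mol and misses by 0.4 kcal/mol: within the allowance. The 55 steps counted include this step.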